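In `Brc1ccc(/[C:1]([CH3:4])=[CH:5]/[CH:2]=[O:3])cc1>>Brc1ccc([C:1](=[CH2:4])/[CH:5]=[CH:2]\[OH:3])cc1`, the bond H4-O3 has to be made and the bond H4-C4 has to be broken. As drawn, from left to right, this step is a [1,5] sigmatropic shift of hydrogen from a methyl group, cis to the carbonyl group, to the oxygen of an enone or enal, giving a dienol. The hydrogen H4 starts on the methyl carbon C4, which is attached to C1. C1 also carries the bromophenyl ring and is double-bonded to C5. C5 is joined to C2, the carbonyl carbon, and O3 is the carbonyl oxygen. The hydrogen thus passes from one end of the chain C4, C1, C5, C2, O3 to the other. As drawn, C4-C1 rises to a double bond and C5-C2 rises to a double bond, while C1-C5 drops to a single bond and C2-O3 drops to a single bond. The product carries a hydroxyl group on C2 and a methylene end on C1, and the bromine-bearing ring is drawn alike on both sides.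

The saddle point and the minima on both sides were optimised at B3LYP-D3(BJ)/def2-SVP, and each further level is a single point on those geometries. How high does the saddle point stand above the reactant? What does each single point say of the same structures, and how far does each barrier lie from the one at the level of the geometry? What energy separates the reactant from the product? For what comes next, here the level is B3LYP-D3(BJ)/def2-SVP in the gas phase, energies are told in electronic energy and a barrier is measured from the reactant at its lowest located minimum, save where something else is named.

The calculation gives the step a barrier of 26.2 kcal/mol in electronic energy above the reactant at its lowest located minimum at B3LYP-D3(BJ)/def2-SVP in the gas phase. A single point on the same saddle point and the same minima yields a barrier of 30.5 kcal/mol in electronic energy above the reactant at its lowest located minimum at M06-2X/6-31G(d)//B3LYP-D3(BJ)/def2-SVP in the gas phase. Keeping those structures and turning to another basis set yields a barrier of 27.6 kcal/mol in electronic energy above the reactant at its lowest located minimum at M06-2X/def2-TZVP//B3LYP-D3(BJ)/def2-SVP in the gas phase. A different functional on the same structures returns a barrier of 24.5 kcal/mol in electronic energy above the reactant at its lowest located minimum at PBE0-D3(BJ)/def2-TZVP//B3LYP-D3(BJ)/def2-SVP in the gas phase. One further functional with that basis set returns a barrier of 28.5 kcal/mol in electronic energy above the reactant at its lowest located minimum at ωB97X-D/def2-TZVP//B3LYP-D3(BJ)/def2-SVP in the gas phase.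

Now the energy between the two ends of the step. The reactant and the product are separated by a 9.1 kcal/mol reaction energy in electronic energy between the reactant and the product, each at its lowest located minimum at B3LYP-D3(BJ)/def2-SVP in the gas phase. Single points on the same minima assign an 11.0 kcal/mol reaction energy in electronic energy between the reactant and the product, each at its lowest located minimum at M06-2X/6-31G(d)//B3LYP-D3(BJ)/def2-SVP in the gas phase, then a 5.7 kcal/mol reaction energy in electronic energy between the reactant and the product, each at its lowest located minimum at M06-2X/def2-TZVP//B3LYP-D3(BJ)/def2-SVP in the gas phase. The remaining single points assign a 7.3 kcal/mol reaction energy in electronic energy between the reactant and the product, each at its lowest located minimum at PBE0-D3(BJ)/def2-TZVP//B3LYP-D3(BJ)/def2-SVP in the gas phase and an 8.3 kcal/mol reaction energy in electronic energy between the reactant and the product, each at its lowest located minimum at ωB97X-D/def2-TZVP//B3LYP-D3(BJ)/def2-SVP in the gas phase.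

How far, then, does each barrier stand from the one at the level of the geometry? Taking the single points in the same order, in electronic energy in the gas phase, the change from B3LYP-D3(BJ)/def2-SVP to M06-2X/6-31G(d)//B3LYP-D3(BJ)/def2-SVP raises the barrier, counted from the reactant at its lowest located minimum, by 4.3 kcal/mol. Next, in electronic energy in the gas phase, the change from B3LYP-D3(BJ)/def2-SVP to M06-2X/def2-TZVP//B3LYP-D3(BJ)/def2-SVP raises the barrier, counted from the reactant at its lowest located minimum, by 1.4 kcal/mol. Then, in electronic energy in the gas phase, the change from B3LYP-D3(BJ)/def2-SVP to PBE0-D3(BJ)/def2-TZVP//B3LYP-D3(BJ)/def2-SVP lowers the barrier, counted from the reactant at its lowest located minimum, by 1.7 kcal/mol. Finally, in electronic energy in the gas phase, the change from B3LYP-D3(BJ)/def2-SVP to ωB97X-D/def2-TZVP//B3LYP-D3(BJ)/def2-SVP raises the barrier, counted from the reactant at its lowest located minimum, by 2.3 kcal/mol.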